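The bonds to be made and broken stand in `C[C:8]1=[CH:6][S:9][C@H:1]1c1ccoc1>>C/[C:8]([CH:6]=[S:9])=[CH:1]\c1ccoc1`. S9-C1 breaks. No new bond joins two atoms that were apart. C8-C1 rises to a double bond, S9-C6 rises to a double bond, and C6-C8 drops to a single bond. The ring of the reactant has four members. We note that C1 carries the furan ring and C8 the methyl group on both sides of the arrow, while S9, C6, C8 and C1 end up as an open chain. As drawn, from left to right, this step is a four-electron ring opening of a 2H-thiete.

So we have a saddle point between these two ends, and we have some questions to put on the board. How high is it? What happens to that height when we change the kind of energy we quote? From which point on the surface do we count it?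

We need a convention before any height: energies are given in electronic energy at ωB97M-V/def2-TZVP//B3LYP-D3(BJ)/def2-SVP in the gas phase and a barrier is counted from the reactant at its lowest located minimum, unless something else is named. We begin from a 24.9 kcal/mol barrier above the reactant at its lowest located minimum, in electronic energy at ωB97M-V/def2-TZVP//B3LYP-D3(BJ)/def2-SVP in the gas phase. With the zero-point term in, the calculation has a 24.0 kcal/mol barrier above the reactant at its lowest located minimum, in electronic energy with zero-point energy at ωB97M-V/def2-TZVP//B3LYP-D3(BJ)/def2-SVP in the gas phase. Next on the board we write a 23.9 kcal/mol barrier above the reactant at its lowest located minimum, in enthalpy at ωB97M-V/def2-TZVP//B3LYP-D3(BJ)/def2-SVP in the gas phase. For the free energy we write a 24.1 kcal/mol barrier above the reactant at its lowest located minimum, in free energy (harmonic, 1 atm) at ωB97M-V/def2-TZVP//B3LYP-D3(BJ)/def2-SVP in the gas phase. Once we treat the low modes separately, we arrive at a 24.0 kcal/mol barrier above the reactant at its lowest located minimum, in free energy (low modes after Grimme, 1 atm) at ωB97M-V/def2-TZVP//B3LYP-D3(BJ)/def2-SVP in the gas phase.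

One choice remains in a free energy. The standard state names the reference concentration or pressure of a species to which a free energy refers. With the state defined by concentration, we write a 24.1 kcal/mol barrier above the reactant at its lowest located minimum, in free energy (harmonic, 1 M) at ωB97M-V/def2-TZVP//B3LYP-D3(BJ)/def2-SVP in the gas phase. Keeping the low-mode treatment as well, we reach a 24.0 kcal/mol barrier above the reactant at its lowest located minimum, in free energy (low modes after Grimme, 1 M) at ωB97M-V/def2-TZVP//B3LYP-D3(BJ)/def2-SVP in the gas phase.

Now we turn to the starting point of the count. The path has a foot of its own, and we ask how high the saddle stands over it. The saddle has a 23.6 kcal/mol barrier above the minimum at the reactant end of the path, in electronic energy at ωB97M-V/def2-TZVP//B3LYP-D3(BJ)/def2-SVP in the gas phase.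

Where does the step lead? We write down a reaction energy that comes to -3.4 kcal/mol between the minima at the two ends of the path, in electronic energy at ωB97M-V/def2-TZVP//B3LYP-D3(BJ)/def2-SVP in the gas phase. We also write down a reaction energy that comes to -10.9 kcal/mol between the minima at the two ends of the path, in electronic energy at B3LYP-D3(BJ)/def2-SVP in the gas phase.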